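Which groups sit on the reacting atoms? The drawn reaction shows them: `[CH3:5][OH:3].c1ccc(/[N:4]=[CH:7]/c2ccncc2)cc1>>[CH2:5]=[O:3].c1ccc([NH:4][CH2:7]c2ccncc2)cc1`.

The step drawn here, read from left to right, is an uncatalysed transfer of two hydrogens from an alcohol to an imine.

What stands on the alcohol side? The alcohol is methanol, `[CH3:5][OH:3]`. Its carbon C5 carries three hydrogens, H5 among them, and its oxygen O3 carries H3. Beyond O3 and these hydrogens, C5 has no substituent.

What stands on the imine side? The imine is `[CH:7](=[N:4]\c1ccccc1)/c1ccncc1`, and its double bond joins N4 to C7. N4 carries a phenyl ring directly. C7 carries one hydrogen and a pyridine ring, attached through the ring carbon opposite the ring nitrogen. Each of these rings has six members, and neither bears a further substituent. As drawn, N4 has no hydrogen on it.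

Which bonds form? Two bonds form: H5-C7 and H3-N4. So H5 goes from one carbon to another, and H3 goes from oxygen to nitrogen.

Which bonds break? Two bonds break, and they are the ones that held these hydrogens on the alcohol: H5-C5 and O3-H3.

What becomes of the bonds between the heavy atoms? C5-O3 rises to a double bond, and C7-N4 drops to a single bond. Neither of these two bonds breaks. No new bond joins a heavy atom of the alcohol to a heavy atom of the imine, so the two molecules exchange nothing but H5 and H3.

What comes out on the right? The products are formaldehyde, `[CH2:5]=[O:3]`, and the secondary amine `c1ccc([NH:4][CH2:7]c2ccncc2)cc1`. In formaldehyde, C5 keeps two hydrogens and O3 has none. In the amine, N4 bears the former H3, the phenyl ring and C7. C7 bears the former H5, the hydrogen it had from the start and the pyridine ring, and so it has become a methylene carbon between N4 and that ring.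

Do the rings take part in the change? The phenyl ring and the pyridine ring are drawn alike on both sides of the arrow. Every bond on the list of changes lies among C5, O3, N4, C7, H5 and H3.

At B3LYP-D3(BJ)/def2-SVP in the gas phase: electronic energies, counted from the complex of the two partners; a bond's progress is the share made of its change in Wiberg bond order between the path's two ends. 33.8 kcal/mol is the barrier, +3.8 kcal/mol the reaction energy. The saddle point in numbers: H5-C7 1.52 Å (bond order 0.34), H3-N4 1.11 Å (bond order 0.65), H5-C5 1.29 Å (bond order 0.57) and O3-H3 1.44 Å (bond order 0.24).

At the saddle point the four forming and breaking bonds have come 56% of their way on the mean; its class, 38 steps computed alike, has a median of 52%, with eight of ten from 49% to 56%: this step lies at the upper edge of that span, within a point of its end. These steps split at their median reaction energy, +2.2 kcal/mol: the less uphill half has its saddle points at a median of 50%, the other half at 53%: in this class the bonds have come less far at the saddle points of the less uphill steps; this step is of the more uphill half. From class to class: of the 116 classes computed alike, the third whose median reaction energies are the most downhill (-107.7 kcal/mol to -31.9 kcal/mol) has its classes' saddle points at a median of 27%, the middle third 40%, the third at the uphill end (-6.0 kcal/mol to +37.8 kcal/mol) 51%; this step's class, at +2.2 kcal/mol, is of the last third; for related steps textbooks know this direction, the more downhill the earlier the saddle point, as the Hammond postulate. In this step's class the bonds have come within 4 points of the class's median in eight of ten or more of the steps: so much to allow for on a next step of the class; less far the less uphill that next step is.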